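We put the structure on the board: `[C@@H:3]1(COc2c(cc(c(c2)Cl)-c2nnc(-c3cc(nc(c3)NC(C)C)C)s2)F)[N:2]([CH2:5]COC1)[C:4](=[O:1])[CH3:6]`. We start at the pyridine ring, with its methyl and isopropylamino groups, cross the thiadiazole to the benzene ring bearing fluorine and chlorine, and follow the ether oxygen and its methylene into a morpholine ring at C3. N2 sits between C3, which holds that arm, and the ring methylene C5. On N2 hangs an acetyl group: C4 bears O1 and the methyl C6, and C4-N2 is the bond that turns. The step is a rotation around the bond from carbon to nitrogen of a tertiary amide. The side of O1 is held by C3 in the form it leaves and by C5 in the form it reaches. Energies and coordinates are those of a neural network potential named OrbMol v2.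

The forecaster had the structures, the kind of step and a remark on the starting form, and no number. It reasoned that the arm on C3 sat axial to escape the acyl group, which left the hydrogen on C3 in the amide plane and pointing at O1 in a comfortable weak contact. In the end rotamer it kept that ring shape but put the methyl C6 against the branched C3, and it judged the end a little higher, the two forms differing only by subtle contacts. It set the distant aromatic part aside, apart from a possible small contact with the carbonyl. It took the barrier to come from lost donation of the nitrogen lone pair into the carbonyl, a cost that stays large in the gas phase with nothing around the molecule to support the polar planar form. Crowding at C3 lifted the starting form a little and the ring oxygen weakened the donation only a little, and it settled just under the usual figure for such acetamides. At the saddle it pictured the nitrogen pyramidalising and the lone pair decoupling, with C4-N2 stretching toward a single bond.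

Now we turn to the calculation. The zero is the starting form, with gas-phase electronic energy, save where noted. We find a climb of 15.7 kcal/mol in electronic energy to the saddle point, and alongside it a free energy barrier of 14.9 kcal/mol at 298 K and one atmosphere (low modes treated after Grimme). The path was followed from one starting conformer. For the barrier in electronic energy the guess was 15.5 kcal/mol, 0.2 kcal/mol too low. We also read a barrier of 10.8 kcal/mol in electronic energy for the way back. Counted from the start, the final form is 4.9 kcal/mol higher in electronic energy. The free energy of the step at 298 K comes to 4.7 kcal/mol. For end minus start in electronic energy the guess stood at 0.5 kcal/mol, 4.4 kcal/mol too low. OrbMol v2 imitates ωB97M-V in def2-TZVPD. We turn to the atoms themselves. At the saddle point C4-N2 is 1.45 Å; it is 1.37 Å in the form it leaves and 1.38 Å in the form it reaches. For the axis at the saddle point the guess, 1.45 Å, equals what was computed. In the form it leaves the total of the bond angles around N2 is 354°, at the saddle point about 335°, in the form it reaches 351°. In the form it leaves the torsion angle O1-C4-N2-C5 is about 160°, at the saddle point 60°, in the form it reaches about -15°. The torsion O1-C4-N2-C3 runs from about 10° through -66° at the saddle point to about -155°. At the transition state both groups on N2 lean toward O1, one on each face of the carbonyl plane. At the transition state C4-O1 reads 1.20 Å; it is 1.22 Å in the form it leaves and 1.22 Å in the form it reaches. Just one of the two ways over the top was calculated.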